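The structures of `CC(C)O[C:5](=[CH2:1])[CH2:4][O:9][S@@:8](C)=O>>CC(C)O[C:5]([CH2:1][S:8](C)(=O)=[O:9])=[CH2:4]` place an isopropoxy group on C5, the central carbon of a three-carbon unit. C5 is joined to the methylene end C1 by a double bond and to the methylene C4 by a single bond. C4 carries O9, and O9 links it to S8, which also bears a methyl group and a doubly bonded oxygen and is drawn as a stereocentre. The step drawn here, read from left to right, is a [2,3] rearrangement of an allyl sulfinate to an allyl sulfone. In this step the C4-O9 bond breaks and a new bond, C1-S8, forms. C1-C5 drops to a single bond, C5-C4 rises to a double bond, and O9-S8 rises to a double bond. At the saddle point the reacting atoms C1, C5, C4, O9 and S8 form a ring of five atoms. The product `[CH2:4]=[C:5]([CH2:1][S:8](C)(=O)=[O:9])OC(C)C` has S8 as a sulfone sulfur, bearing C1, the methyl group and two doubly bonded oxygens. Both barriers are electronic energies in the gas phase, counted from the reactant at its lowest located minimum, on geometries from B3LYP-D3(BJ)/def2-SVP. Between B3LYP-D3(BJ)/def2-SVP and ωB97M-V/def2-TZVP this step's barrier moves by +2.3 kcal/mol: from 39.5 kcal/mol to 41.8 kcal/mol. In its class 98 steps are computed alike, median move +0.7 kcal/mol; eight of ten moves range from -0.7 kcal/mol to +1.6 kcal/mol: this step lies over the upper end of that span. The class moves by +0.7 kcal/mol in the median, by less than its allowance; on a single step the median may help or not; the ωB97M-V/def2-TZVP barrier of a next step computed alike is estimated from its B3LYP-D3(BJ)/def2-SVP barrier by adding the class's median, and 1.4 kcal/mol is the allowance: of the steps counted, eight of ten or more bear that out. Left as they are, this step's two barriers are 2.3 kcal/mol apart; after the median is added the sum, 40.2 kcal/mol, stands 1.6 kcal/mol away, outside the allowance. This step belongs to the 98 steps counted.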